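Problem: for the ring opening `C[CH:1]1[NH:8][N:5](O)[CH:3](C)[CH2:4]1>>C[CH-:1]/[NH+:8]=[N:5]\O.C[CH:3]=[CH2:4]`, how high is the barrier above the reactant, and what is the reaction energy? The energies are electronic energies at B3LYP-D3/TZVP in the gas phase, each side as the set optimised it, each molecule on its own: the energies and the saddle point come from the RGD1 data set, which assigned the saddle point to this reaction with a trained classifier and reports no path followed from it at a DFT level. Ours are the bond orders (Wiberg, IAO basis) and the IAO charges, at B3LYP-D3(BJ)/def2-SVP on the set's geometries.

Solution. The reactant `C[CH:1]1[CH2:4][CH:3](C)[N:5](O)[NH:8]1` is a saturated ring of five atoms, three carbons and two nitrogens. N5 bears the hydroxyl group, and C1 and C3 each bear a methyl group. On the product side stand two molecules: `C[CH-:1]/[NH+:8]=[N:5]\O`, which keeps C1, N8 and N5, and `[CH2:4]=[CH:3]C`, which keeps C3 and C4. Comparing the drawings, C1-C4 breaks and C3-N5 breaks, while C3-C4 and N5-N8 each rise to a double bond. The five reacting atoms form a ring at the transition state.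

How high should the barrier be? The forecaster reasoned that two sigma bonds are traded for one pi bond and a charge-separated fragment, so that the products should lie high above the ring. It reasoned that the back reaction should cost little, so the barrier from the ring should be large. The hydroxyl and methyl groups were expected to take a small amount off it. For the geometry, the forecaster argued that both breaking bonds should be strongly stretched, since the pi stabilisation would come only close to the separated fragments. It expected the carbon-nitrogen distance to be the longer of the two.

For the height, the calculation gives a barrier above the reactant that comes to 48.7 kcal/mol. The blind forecast of 41.0 kcal/mol for the barrier was 7.7 kcal/mol too low. The two product molecules correspond to a reaction energy that comes to 38.2 kcal/mol. For the way back there remains a 10.5 kcal/mol reverse barrier above the separate products.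

The optimised saddle point has lengths of 2.21 Å for C1-C4 and 2.37 Å for C3-N5 at the transition state. On the carbon-carbon distance, the forecast of 2.20 Å for C1-C4 was 0.01 Å too short, which counts as a hit. For the bond to nitrogen: the forecast of 2.25 Å for C3-N5 was 0.12 Å too short, which counts as a hit. On how far the bond orders have changed there, the two breaking bonds have made 65% of their change in bond order on average.

The answer: a barrier of 48.7 kcal/mol above the reactant at B3LYP-D3/TZVP; a reaction energy of 38.2 kcal/mol at B3LYP-D3/TZVP.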